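A: Look at the reactant as drawn, `[H]/N=[C:2](/[CH3:6])[CH2:3][N:7]=O`. C2 is an imine carbon. It bears the methyl carbon C6, the imine nitrogen and the methylene C3, and C3 bears the nitroso group through N7.

B: And the fork?

A: Channel 2 gives two molecules, `N=[C:2]=[CH2:3]` and `O=[N:7][CH3:6]`. C6-N7 forms, while C6-C2 breaks and C3-N7 breaks. The reacting atoms C2, C3, N7 and C6 form a ring of four atoms at the transition state.

B: Channel 1?

A: One product, `[H]/N=[C:2](/C)[N+:7]([O-:4])=[CH2:3]`. C2-N7 forms and C3-C2 breaks. The reacting atoms C2, C3 and N7 form a ring of three atoms at the transition state. In the product N7 has a formal positive charge and O4 a formal negative one.

B: What would one say from the structures alone?

A: The forecaster pictured channel 1 as a shift of the imidoyl group from carbon to the neighbouring nitrogen. It reasoned that the migrating carbon would be supported by its own imine nitrogen and methyl group, and that the oxygen could take up negative charge. The forecaster judged a methyl group to be a poor migrating group, since it thought that methyl has no lone pair or pi system to bridge with. It reasoned that in channel 2 two bonds would have to be given up for one made. The forecaster expected that channel 1 would have the lower barrier by a wide gap.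

B: Conventions before any energy, please.

A: For the energies, what follows is electronic energy at B3LYP-D3/TZVP in the gas phase wherever nothing else is named, with each barrier counted from the reactant as the data set optimised it on its own. The energies are the RGD1 data set's own, at B3LYP-D3/TZVP; the set assigned each saddle point to its reaction with a trained classifier and reports no path followed from any of them at a DFT level; bond orders and charges are ours, at B3LYP-D3(BJ)/def2-SVP on the data set's geometries.

B: Which barrier, then?

A: On the two barriers, the blind forecast that channel 1 would have the lower barrier holds: the barrier in electronic energy at B3LYP-D3/TZVP in the gas phase (above the reactant as the data set optimised it on its own) on channel 1, 40.7 kcal/mol, is lower than that on channel 2, 74.3 kcal/mol.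

B: The size of the gap?

A: The blind forecast of 20.0 kcal/mol for the gap by which channel 1 would lie below the other, both barriers taken in electronic energy at B3LYP-D3/TZVP in the gas phase (above the reactant as the data set optimised it on its own), came out 13.6 kcal/mol too small.

B: State the result plainly.

A: In the calculation channel 1 has the lower barrier of the two channels told here, and the barrier in electronic energy at B3LYP-D3/TZVP in the gas phase (above the reactant as the data set optimised it on its own) of channel 2 lies 33.6 kcal/mol above that of channel 1.

B: Now the saddle points themselves. What do bond order and charge mean here?

A: A word on definitions: the bond orders are of Wiberg's kind, in the IAO basis and the charges are IAO charges, at B3LYP-D3(BJ)/def2-SVP on the data set's geometries. For the four-atom ring, C6-C2 stands at 69% of its change in bond order at the transition state of channel 2, and C6-N7 stands at 46% of its change in bond order.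

B: And the bond to the methylene carbon?

A: There C3-N7 stands at 32% of its change in bond order. Set against the methyl bond that breaks, C6-C2 is further along than C6-N7 at the transition state of channel 2, and C6-C2 is further along than C3-N7 at the transition state of channel 2.

B: What charge does the methyl carbon carry in that ring?

A: The computed charges are -0.44 e on C6 at the transition state of channel 2, 0.21 e on C2 and 0.11 e on N7.

B: The three-atom ring?

A: For its two bonds, C3-C2 stands at 64% of its change in bond order at the transition state of channel 1, and C2-N7 stands at 35% of its change in bond order. At the transition state of channel 1, C3-C2 is further along than C2-N7.

B: Charges there?

A: That saddle point shows 0.27 e on C2 at the transition state of channel 1, 0.07 e on N7 and -0.21 e on C3.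

B: Where do the two saddle points stand between their two sides?

A: By the bond orders, the transition state is central in both channels.

B: And the product sides in energy?

A: On that question, the reaction energy in electronic energy at B3LYP-D3/TZVP in the gas phase (between the molecules of the two sides, each as the data set optimised it on its own) on channel 1, -6.3 kcal/mol, is lower than that on channel 2, 27.2 kcal/mol.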